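`C[C:3](=O)[O:8]/[CH:7]=[C:5](/c1ccccn1)[C:2](C)=[O:9]>>C[C:3](=O)[O:9]/[C:2](C)=[C:5](/c1ccccn1)[CH:7]=[O:8]`

`CC(C)C/[C:5](=[CH:7]/[O:8][C:3](C)=O)[C:2](C)=[O:9]>>CC(C)C/[C:5]([CH:7]=[O:8])=[C:2](\C)[O:9][C:3](C)=O`

Each of the two reactions drawn here, read from left to right, is a 1,5-shift of an acyl group between the two oxygens of an enol ester of a 1,3-dicarbonyl compound.

The single change between the two structures is the group on C5: a 2-pyridyl group in the 2-pyridyl member, an isobutyl group in the isobutyl member. The 2-pyridyl group is a pyridine ring joined through the carbon next to its nitrogen. The isobutyl group is a branched chain of four carbons joined through its methylene end. Everything else is shared. Each starting molecule has a methyl ketone on C5, made up of C2 and its oxygen O9. C5 is double-bonded to C7, a carbon with one hydrogen, and C7 bears O8, the oxygen of an acetate ester whose carbonyl carbon is C3. The chain O8, C7, C5, C2, O9 thus links two oxygens, one carrying the acetyl group and one free. In both members, O9-C3 forms and O8-C3 breaks. The acetyl group changes oxygens. Along the chain, C7-O8 rises to a double bond and O9-C2 drops to a single bond. C5-C7 drops to a single bond and C2-C5 rises to a double bond. The changed group sits on C5, the middle atom of the chain, next to C2 and C7, and two atoms from each oxygen. In each product, C7 is an aldehyde carbon on C5, and C2 is an enol carbon that keeps its methyl group and carries the acetyl group through O9.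

For either member a barrier is the height above the reactant at its lowest located minimum; the level and the medium stay the same throughout: B3LYP-D3(BJ)/def2-SVP, in the gas phase; the geometries come from B3LYP-D3(BJ)/def2-SVP for both kinds of energy, the harmonic frequencies from the same level; which barrier is the lower is said only for gaps over 1.0 kcal/mol; a zero-point-corrected energy holds the electronic energy and the zero-point energy of the harmonic vibrations.

The barriers in electronic energy are 15.4 kcal/mol for the 2-pyridyl member and 16.6 kcal/mol for the isobutyl member; between the two lies a gap of 1.2 kcal/mol, the 2-pyridyl member being the lower.

The 2-pyridyl member comes to a barrier of 14.7 kcal/mol in the zero-point-corrected energy, the isobutyl member to one of 15.8 kcal/mol: the 2-pyridyl member has the lower one, by 1.1 kcal/mol.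

From electronic energy to the zero-point-corrected energy the 2-pyridyl member's barrier moves by -0.7 kcal/mol and the isobutyl member's by -0.8 kcal/mol: the gap (the isobutyl member's barrier less the 2-pyridyl member's) goes from +1.2 kcal/mol to +1.1 kcal/mol and so moves by 0.1 kcal/mol.

Among 311 counted pairs that 235 reactions of the class form, a barrier's move has a median size of 0.6 kcal/mol, a gap's move one of 0.2 kcal/mol, and eight of ten gaps move by no more than 0.3 kcal/mol; among the 175 pairs with a called gap in electronic energy the order is the same in the zero-point-corrected energy for 168, the other way round for none and too close to call for 7; this pair is one of those counted.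

Where a further pair of the class comes in, take the gap in electronic energy as the estimate of the gap in the zero-point-corrected energy, usually to within 0.3 kcal/mol; a single barrier is another matter: its median move, 0.6 kcal/mol, is at least twice the gap's, 0.2 kcal/mol; how true the harmonic treatment is lies outside these numbers.

Worked on this pair: a move of 0.1 kcal/mol, within the 0.3 kcal/mol that eight of ten keep; and the order stands: the lower barrier is the 2-pyridyl member's in electronic energy and in the zero-point-corrected energy.

How often such an estimate holds was counted on some computed cases of the class; for further cases it may hold less often.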